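The groups at the reacting atoms can be read off the reaction as drawn, `FC(F)[C:3]#[N+:4][S-:5].C[C:9](C)=[CH:8]C=O>>C[C:9]1(C)[S:5][N:4]=[C:3](C(F)F)[C@H:8]1C=O`. In `FC(F)[C:3]#[N+:4][S-:5]`, C3 carries a difluoromethyl group, and a triple bond joins it to N4, which bears a positive formal charge. S5 is bonded to N4, stands at the end of the chain and bears a negative formal charge. The fluorine atoms sit on the carbon next to C3, one bond away from the reacting atom. In `C[C:9](C)=[CH:8]C=O`, a double bond joins C8 and C9, and its two ends carry different groups. C9 carries two methyl groups and no hydrogen. C8 carries one hydrogen and a formyl group, so the carbonyl carbon stands directly next to the reacting atom C8. As drawn, from left to right, this step is a 1,3-dipolar cycloaddition of a nitrile sulfide to an alkene.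

Between the two molecules, two bonds form. C3-C8 is a new bond that joins the carbon bearing the difluoromethyl group to the carbon bearing the formyl group. S5-C9 is a new bond that joins the sulfur to the carbon bearing the two methyl groups. Within the first molecule, C3-N4 drops to a double bond. Within the second, C8-C9 drops to a single bond. No atom leaves, and the nitrogen-sulfur link of the first molecule stays in place. The product, `C[C:9]1(C)[S:5][N:4]=[C:3](C(F)F)[C@H:8]1C=O`, is a five-membered ring; going round it, one meets C9, S5, N4, C3 and C8, and C8 is bonded back to C9. The formal charges of the first molecule are gone from this drawing. C9 now holds its two methyl groups, the sulfur and C8. C3 holds the difluoromethyl group and stays doubly bonded to N4. C8 holds its hydrogen and the formyl group, and it is the one stereocentre of the product, drawn with a single configuration. The formyl group and the difluoromethyl group are drawn unchanged on both sides of the arrow.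

Energies are electronic, at B3LYP-D3(BJ)/def2-SVP in the gas phase, counted from the complex of the two partners; how far a bond has come means the share made of its change in Wiberg bond order between the path's two ends. The step has a barrier of 13.6 kcal/mol and a reaction energy of -29.7 kcal/mol. The saddle point in numbers: C3-C8 2.23 Å (bond order 0.27) and S5-C9 2.71 Å (bond order 0.28). 29%: so far, on the mean, the two forming bonds have come at the saddle point; over 410 steps of the class, computed alike, the median is 27%, and the middle eight tenths run from 22% to 32%: this step lies inside that span. Of these steps the half with a reaction energy of -33.6 kcal/mol or under has its saddle points at a median of 26%, the other half at 29%: in this class the bonds have come less far at the saddle points of the more downhill steps; this step is of the less downhill half. Beside two other classes computed alike, from the most downhill on, each with its median reaction energy and the median of how far the bonds have come at its saddle points: this step's class, 410 steps: -33.6 kcal/mol, 27%; a transfer of two hydrogens from formic acid to a carbonyl group, drawn as one step, 66 steps: -17.7 kcal/mol, 42%; a retro-hetero-Diels-Alder loss of carbon dioxide from a 3,6-dihydro-2-pyranone to a diene, 409 steps: -0.4 kcal/mol, 53%. On a next step of this step's class allow for 5 points to either side of the class's median: eight of ten or more of its steps lie within that; less far the more downhill that next step is. For steps much like this one the more reliable ωB97M-V/def2-TZVP puts the reaction energy about 11 kcal/mol lower than B3LYP-D3(BJ)/def2-SVP does, which would make it about -41 kcal/mol for this step. At ωB97M-V/def2-TZVP the median reaction energy for this step's class would be about -44 kcal/mol in place of -33.6 kcal/mol.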